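In `c1ccc([C@H:6]2O[CH2:8][CH:4]=[CH:5]2)nc1>>c1ccc(-[c:6]2o[cH:8][cH:4][cH:5]2)nc1.[H][H]`, C6 of the reactant bears H6, the ring oxygen and a pyridine ring, attached through the carbon next to the pyridine nitrogen, while C8, on the other side of that oxygen, bears H8 and a further hydrogen. As drawn, from left to right, this step is a loss of dihydrogen from a five-membered ring (a 1,4-elimination across the ring). The ring of the reactant `[CH:4]1=[CH:5][C@@H:6](c2ccccn2)O[CH2:8]1` holds one oxygen and four carbons, running from the oxygen through C6, C5, C4 and C8 back to the oxygen, and its one double bond lies between C5 and C4. C6 is the one stereocentre of the reactant, and the products have none. Two molecules stand on the product side: `c1ccc(-[c:6]2[cH:5][cH:4][cH:8]o2)nc1`, a furan ring bonded at C6 to the pyridine ring, and dihydrogen, `[H][H]`. H6-H8 is the new bond of the dihydrogen, and C6-H6 and C8-H8 are gone. Within the ring, C6-C5 rises to a double bond, C4-C8 rises to a double bond, and C5-C4 drops to a single bond. C6 bears no hydrogen in the furan ring, and C8 bears one. A reaction energy is the difference between the separate, relaxed molecules of the two sides; all energies are electronic energies in the gas phase; both levels are run on one set of geometries, from B3LYP-D3(BJ)/def2-SVP. At B3LYP/def2-SVP this step's reaction energy is 5.9 kcal/mol; at B3LYP-D3(BJ)/def2-SVP it is 7.9 kcal/mol: the reaction energy shifts by +2.0 kcal/mol. For this class (210 counted steps), the median shift is +1.7 kcal/mol and eight of ten fall between +1.4 kcal/mol and +2.1 kcal/mol; this step is among those counted and lies inside that span. As to a further step of the class, the estimate of the reaction energy at B3LYP-D3(BJ)/def2-SVP is the value at B3LYP/def2-SVP plus 1.7 kcal/mol, give or take 0.4 kcal/mol (how far that span reaches from its median); such a margin covers the move from one level to the other and says nothing of the error left at the second. Applied to this step, the rule turns 5.9 kcal/mol into 7.6 kcal/mol (plus 1.7 kcal/mol), where B3LYP-D3(BJ)/def2-SVP gives 7.9 kcal/mol, a gap of 0.3 kcal/mol, inside the margin.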